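A: Start with `C[CH:8](C)[C:1]1([S@:6](C)=[O:4])CCC[CH2:7]1`. C1 is a quaternary carbon in a five-membered ring. It carries an isopropyl group and a methylsulfinyl group, with the sulfur S6 bonded to C1 and the oxygen O4 bonded to S6.

B: Which hydrogens stand on the neighbours of C1?

A: Two kinds matter here. C7 is a ring methylene carbon and holds H7 among its hydrogens. C8 is the methine carbon of the isopropyl group, with one hydrogen, H8, and two methyl groups.

B: Then the fork is which hydrogen goes to O4?

A: Yes. With the ring hydrogen the step is drawn as `CC(C)[C:1]1([S@:6](C)=[O:4])CCC[CH2:7]1>>CC(C)[C:1]1=[CH:7]CCC1.C[S:6][OH:4]`, and with the isopropyl hydrogen as `C[CH:8](C)[C:1]1([S@:6](C)=[O:4])CCCC1>>C[C:8](C)=[C:1]1CCCC1.C[S:6][OH:4]`.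

B: What changes in each case?

A: In each case two bonds break and one forms. On both paths C1-S6 breaks and S6-O4 drops from a double to a single bond. On the methylene hydrogen path H7-C7 breaks, H7-O4 forms and C7-C1 gains double-bond character. On the methine hydrogen path H8-C8 breaks, H8-O4 forms and C8-C1 gains double-bond character. The methylene hydrogen path leaves `CC(C)C1=CCCC1`, with the double bond inside the ring. The methine hydrogen path leaves `CC(C)=C1CCCC1`, with the double bond outside it. Both give `CSO` as the second product.

B: Before any number, what would one expect from these structures?

A: The forecaster reasoned that two effects would pull in opposite directions. It reasoned that H8 would be held by a weaker bond on a tertiary carbon and that the more substituted alkene would help that path. It argued that the isopropyl group would be forced into an eclipsed arrangement on that same path. The forecaster reasoned that the ring would already hold the substituent on C1 close to eclipsed with a cis hydrogen on C7. The forecaster judged that this geometric advantage of the ring hydrogen would outweigh the bond-strength advantage of the methine hydrogen. The forecaster expected that the methylene hydrogen path would lie below the other, and it guessed a figure for the gap. Unless something else is named, barriers are counted from the reactant at its lowest located minimum and given in electronic energy, in the gas phase, at ωB97M-V/def2-TZVP//B3LYP-D3(BJ)/def2-SVP. The blind forecast that the methylene hydrogen path would have the lower barrier holds: the barrier in electronic energy above the reactant at its lowest located minimum at ωB97M-V/def2-TZVP//B3LYP-D3(BJ)/def2-SVP in the gas phase on the methylene hydrogen path, 33.5 kcal/mol, is lower than that on the methine hydrogen path, 35.8 kcal/mol. On the size of the gap, the blind forecast of 1.5 kcal/mol for the gap by which the methylene hydrogen path would lie below the other, both barriers taken in electronic energy above the reactant at its lowest located minimum at ωB97M-V/def2-TZVP//B3LYP-D3(BJ)/def2-SVP in the gas phase, came out 0.8 kcal/mol too small, which counts as a hit.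

B: Now the transition states, with the methylene hydrogen path for a start.

A: Bond orders are Wiberg bond orders in the IAO basis, at B3LYP-D3(BJ)/def2-SVP. The optimised structure has 1.31 Å for H7-O4 and 1.30 Å for H7-C7 and 2.56 Å for C1-S6 at the transition state of the methylene hydrogen path. H7-O4 has made 45% of its change in bond order, and H7-C7 has made 47% of its change in bond order. At the transition state of the methylene hydrogen path, H7-C7 and H7-O4 are about equally far along.

B: And the methine hydrogen path?

A: Here the optimised structure has 1.34 Å for H8-O4 and 1.28 Å for H8-C8 and 2.55 Å for C1-S6 at the transition state of the methine hydrogen path. H8-O4 has made 43% of its change in bond order, and H8-C8 has made 45% of its change in bond order. H8-C8 and H8-O4 are about equally far along at the transition state of the methine hydrogen path.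

B: Where does each saddle point sit between its two ends?

A: The transition state is central in both paths.

B: Set the two barriers side by side.

A: The methylene hydrogen path is favoured over the methine hydrogen path, of the paths computed, and the barrier in electronic energy above the reactant at its lowest located minimum at ωB97M-V/def2-TZVP//B3LYP-D3(BJ)/def2-SVP in the gas phase of the methylene hydrogen path lies 2.3 kcal/mol below that of the methine hydrogen path.

B: What about the bond to sulfur on the two paths?

A: The two paths are about the same in the C1-S6 distance and the share of its change in bond order that C1-S6 has made, all at the transition state.

B: And the two product sides?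

A: For the overall step, the reaction energy in electronic energy between the separate, relaxed molecules of the two sides at ωB97M-V/def2-TZVP//B3LYP-D3(BJ)/def2-SVP in the gas phase on the methine hydrogen path, 15.7 kcal/mol, and that on the methylene hydrogen path, 16.0 kcal/mol, are about the same.

B: What do the barriers look like with the energies from the geometry calculation itself?

A: There, the barrier in electronic energy above the reactant at its lowest located minimum at B3LYP-D3(BJ)/def2-SVP in the gas phase on the methylene hydrogen path, 20.9 kcal/mol, is lower than that on the methine hydrogen path, 22.8 kcal/mol.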